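Charge was the forecaster's first thought on seeing the structures. The reaction as drawn is `[N:6](CCC[CH2:3][Br:5])([C@@H]1[C@@H](O[C@H](CC1)OCC#Cc1c(-c2ccccc2)oc2ccccc21)C)Cc1ccco1>>c1ccc(-c2oc3c(cccc3)c2C#CCO[C@@H]2O[C@H]([C@H](CC2)[N+:6]2(Cc3ccco3)CCC[CH2:3]2)C)cc1.[Br-:5]`. The drawing shows a displacement of bromide by an amine of the same chain, which closes a ring. The reactant holds a six-membered ring with one oxygen in it, and a furan ring on a methylene group. N6 stands on the six-membered ring and also bears that methylene and a chain of four carbons, and C3 at the end of the chain bears Br5. N6-C3 forms and C3-Br5 breaks. The product carries a formal positive charge on N6 beside a bromide ion, and its new ring has five members.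

The forecaster reasoned that two neutral centres become an ion pair here, and that in the gas phase electrostatic attraction alone would have to pay for the separation. It expected a late transition state, with a much stretched carbon-bromine bond and a nitrogen-carbon bond well formed. The forecaster judged that the tether would keep nitrogen, carbon and bromine from a perfectly linear arrangement, at some cost to the barrier. It argued that N6 would pay some repulsion on becoming four-coordinate. The forecaster reasoned that the alkyl groups on N6 and the large framework should stabilise the positive charge. It thought that the departing bromide could draw comfort from nearby carbon-hydrogen bonds next to the nitrogen, and that this should lower the barrier. The forecaster weighed these effects against each other to reach one figure for the barrier. It expected N6-C3 to be somewhat long for the gas phase because of the ring constraint and the groups around N6.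

The source of both energies and geometries is a neural network potential, OrbMol v2. For what follows, gas-phase electronic energy is meant, counted from the path's first minimum. The computation returns a 27.9 kcal/mol barrier. The blind forecast of 23.0 kcal/mol for the barrier turned out 4.9 kcal/mol too low. The step as a whole carries a 1.0 kcal/mol reaction energy, between the two end minima, where the products remain together as an ion pair. The path was followed from a single initial conformer.

The geometries set a C3-Br5 distance of 1.96 Å at the reactant end beside C3-Br5 at 2.58 Å at the transition state. The guess of 2.55 Å for C3-Br5 turned out 0.03 Å too short. GFN2-xTB provided the bond orders, of Wiberg's kind. The two changing bonds carry a C3-Br5 bond order of 0.51 at the saddle and an N6-C3 bond order of 0.35. The bond of the new ring shows N6-C3 at 1.52 Å at the product end and an N6-C3 distance of 2.03 Å at the saddle point. The guess of 2.05 Å for N6-C3 ended up 0.02 Å too long. The potential approximates ωB97M-V in def2-TZVPD. The uphill reaction energy belongs to the gas phase. A polar solvent stabilises the ammonium and bromide ions, and there such a ring closure runs downhill.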